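`C/[N:7]=[CH:1]/[C:9](C(=O)C(F)(F)F)=[N+:6]=[N-:5]`

Which bonds have to be made and broken among N7, C1, C9, N6 and N5? Read them off the step as drawn: `C/[N:7]=[CH:1]/[C:9](C(=O)C(F)(F)F)=[N+:6]=[N-:5]>>C[n:7]1[cH:1][c:9](C(=O)C(F)(F)F)[n:6][n:5]1`. As drawn, from left to right, this step is a ring closure of an alpha-diazoimine to a 1,2,3-triazole.

What do you have on the left? It is an open chain. A methyl group stands on N7, and N7 is double-bonded to C1. C1 carries one hydrogen and is singly bonded to C9. C9 bears the diazo unit, with a formal plus charge on N6 and a formal minus charge on N5. C9 also carries a carbonyl group, whose carbon bears a trifluoromethyl group.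

And on the right? You have a neutral five-membered ring of N7, C1, C9, N6 and N5, with no formal charges on any of its atoms.

What is new? One bond, N7-N5, forms and closes that ring. N5, the end atom of the diazo unit, bears no other group.

What is gone? No atom leaves its partner, and no bond breaks outright. Write the ring with localised double bonds, and you see three changes of bond type: N7-C1 and C9-N6 drop to single bonds, and C1-C9 rises to a double bond.

The two levels differ in how the energy is computed, not in the structures: the geometries are those of B3LYP-D3(BJ)/def2-SVP; by reaction energy is meant the difference between the reactant and the product, each at its lowest located minimum; electronic energies in the gas phase are used throughout. At B3LYP-D3(BJ)/def2-SVP this step's reaction energy is -17.6 kcal/mol; at B3LYP-D3(BJ)/def2-TZVP it is -15.0 kcal/mol; the shift is +2.6 kcal/mol. For this class (92 counted steps), the shift has a median of +2.3 kcal/mol, eight of ten from +1.9 kcal/mol to +2.8 kcal/mol; this step, one of those counted, lies inside that span. On a further step of the class, add 2.3 kcal/mol to its reaction energy at B3LYP-D3(BJ)/def2-SVP to estimate the one at B3LYP-D3(BJ)/def2-TZVP, usually to within 0.5 kcal/mol, that span's farthest reach from its median; it is the shift's spread that the margin measures: how near either level comes to the true value is another matter. For this step the rule yields -17.6 kcal/mol plus 2.3 kcal/mol, that is -15.3 kcal/mol; the calculation at B3LYP-D3(BJ)/def2-TZVP has -15.0 kcal/mol, a gap of 0.3 kcal/mol, inside the margin.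

How often such an estimate holds was counted on some computed cases of the class; for further cases it may hold less often.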